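The reactant `O=[C:7]1[O:4]N[C:1](=O)[CH2:2]1` is a ring of five atoms as drawn. C7 and C1 are both carbonyl carbons, each with an oxygen atom outside the ring. Between them sits the methylene carbon C2. On the other side, C7 is bonded to the ring oxygen O4, O4 is bonded to the nitrogen atom, and that nitrogen, which bears a hydrogen, is bonded to C1.

Which bonds have to change to reach `[CH2:2]=[C:7]=O` and `O=[C:1]1N[O:4]1`? The products give the answer. C2-C1 breaks and C7-O4 breaks, which frees C2 and C7 as one fragment; C2-C7 rises to a double bond. C1-O4 forms, and this new bond closes C1, the nitrogen and O4 into a ring of three atoms as drawn, with the carbonyl oxygen still on C1.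

What shape does the saddle point take? The reacting atoms C1, C2, C7 and O4 form a ring of four atoms there. The geometries of the saddle point and of the minima on both sides were optimised at B3LYP-D3(BJ)/def2-SVP in the gas phase.

How high is the climb, and where does the path end? A convention comes ahead of any energy: barriers are counted from the minimum at the reactant end of the path; unless something else is named they are given in electronic energy, in the gas phase, at B3LYP-D3(BJ)/def2-SVP. For the step as optimised, the calculation finds a barrier of 93.7 kcal/mol in electronic energy above the minimum at the reactant end of the path at B3LYP-D3(BJ)/def2-SVP in the gas phase. The far end of the path lies at a 60.7 kcal/mol reaction energy in electronic energy between the minima at the two ends of the path at B3LYP-D3(BJ)/def2-SVP in the gas phase.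

What does the number become when other levels are applied as single points to the same set of structures? Three are at hand, and the one whose name is nearest to the geometry's own comes next. It yields a barrier of 93.8 kcal/mol in electronic energy above the minimum at the reactant end of the path at B3LYP/def2-SVP//B3LYP-D3(BJ)/def2-SVP in the gas phase. As for the shift, in electronic energy in the gas phase, the change from B3LYP-D3(BJ)/def2-SVP to B3LYP/def2-SVP//B3LYP-D3(BJ)/def2-SVP moves the barrier, counted from the minimum at the reactant end of the path, by 0.1 kcal/mol, which counts as about the same. Its value for the whole step is a 59.5 kcal/mol reaction energy in electronic energy between the minima at the two ends of the path at B3LYP/def2-SVP//B3LYP-D3(BJ)/def2-SVP in the gas phase.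

What of the two levels with another basis set in their names? One of them returns a barrier of 92.8 kcal/mol in electronic energy above the minimum at the reactant end of the path at M06-2X/def2-TZVP//B3LYP-D3(BJ)/def2-SVP in the gas phase, along with a 57.3 kcal/mol reaction energy in electronic energy between the minima at the two ends of the path at M06-2X/def2-TZVP//B3LYP-D3(BJ)/def2-SVP in the gas phase. Against the geometry's own level, in electronic energy in the gas phase, the change from B3LYP-D3(BJ)/def2-SVP to M06-2X/def2-TZVP//B3LYP-D3(BJ)/def2-SVP moves the barrier, counted from the minimum at the reactant end of the path, by 0.9 kcal/mol, which counts as about the same.

And the remaining level? Here the computed result is a barrier of 92.7 kcal/mol in electronic energy above the minimum at the reactant end of the path at ωB97M-V/def2-TZVP//B3LYP-D3(BJ)/def2-SVP in the gas phase, beside a 58.0 kcal/mol reaction energy in electronic energy between the minima at the two ends of the path at ωB97M-V/def2-TZVP//B3LYP-D3(BJ)/def2-SVP in the gas phase. In electronic energy in the gas phase, the change from B3LYP-D3(BJ)/def2-SVP to ωB97M-V/def2-TZVP//B3LYP-D3(BJ)/def2-SVP moves the barrier, counted from the minimum at the reactant end of the path, by 1.0 kcal/mol, which counts as about the same.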